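What happens to the barrier of this step when the calculation changes, and what should I allow for on a next step of its class?

Let's read the groups at the reacting atoms off the step as drawn: `Fc1cc(F)cc(/[CH:1]=[CH:6]/[CH2:8][SiH3:2])c1>>Fc1cc(F)cc([C@H:1]([CH:6]=[CH2:8])[SiH3:2])c1`. The step drawn here, read from left to right, is a 1,3-silyl shift of an allylsilane.

Take the reacting atoms in turn. C1 bears one hydrogen and a phenyl ring, and it is doubly bonded to C6. That ring carries two fluorine atoms, each meta to the ring carbon joined to C1. C6 bears one hydrogen and stands between C1 and C8. C8 is a methylene carbon, singly bonded to C6 and to silicon. Si2 bears three hydrogens, and C8 is its one carbon neighbour. The double bond between C1 and C6 is drawn trans, with the ring and C8 on opposite sides of it. The reactant is therefore an open three-carbon chain, with the fluorinated ring at one end and the silyl group at the other.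

Now for the changes between the two sides. The Si2-C8 bond breaks. The Si2-C1 bond forms. C6-C1 drops to a single bond. C8-C6 rises to a double bond. Si2 keeps its three hydrogens throughout, and the bonds of the phenyl ring and its fluorine atoms stay as drawn.

What is new in the product, `[CH2:8]=[CH:6][C@H:1]([SiH3:2])c1cc(F)cc(F)c1`, sits at two carbons. C1 now bears silicon, hydrogen, the fluorinated ring and C6, four different groups, and it is drawn with one configuration at this new stereocentre. C8 is now a terminal methylene end, doubly bonded to C6.

Geometries from B3LYP-D3(BJ)/def2-SVP; on them electronic energies in the gas phase, barriers from the reactant at its lowest located minimum. The barrier of this step: 47.6 kcal/mol at B3LYP-D3(BJ)/def2-SVP; 46.3 kcal/mol at B3LYP-D3(BJ)/def2-TZVP; the move, -1.3 kcal/mol. The class's own record, 138 steps computed alike: a median move of -1.3 kcal/mol, eight of ten from -1.6 kcal/mol to -0.9 kcal/mol: this step lies inside that span. The barrier at B3LYP-D3(BJ)/def2-SVP with the class's median added came within 0.4 kcal/mol of the barrier at B3LYP-D3(BJ)/def2-TZVP in eight of ten or more of these steps: allow for as much on a next step of the class. For this step the sum is 46.3 kcal/mol and the barrier at B3LYP-D3(BJ)/def2-TZVP 46.3 kcal/mol: 0.0 kcal/mol apart, within the allowance; with nothing added the two barriers lie 1.3 kcal/mol apart; this step is itself among the 138 steps counted.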